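What becomes of this imidate when its aryl ring leaves oxygen for nitrogen, and how high is the barrier of that step?

Let us start with the groups that sit on and next to the reacting atoms in the reaction as drawn, `CC(=O)Oc1cc[c:2]([O:5]/[C:7](C(F)(F)F)=[N:3]/C)cc1>>CC(=O)Oc1cc[c:2]([N:3](C)[C:7](C(F)(F)F)=[O:5])cc1`. The step drawn here, read from left to right, is a Chapman rearrangement. The reactant is an aryl imidate, and C7 stands at its centre. This carbon carries a trifluoromethyl group, a single bond to O5 and a double bond to N3. N3 carries a methyl group as its one other substituent. O5 links C7 to C2, a carbon of the aromatic ring, and none of the four reacting atoms bears a hydrogen.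

The ring is a six-membered benzene ring with two oxygen substituents opposite each other. One of them is the imidate oxygen; the other belongs to an acetate ester, joined to the ring through its single-bonded oxygen. No bond of that ester stands among those that change, and it sits on the same ring carbon in both structures.

Now to the bonds, which all lie within the chain of atoms from C2 through O5 and C7 to N3. C2-N3 forms and C2-O5 breaks. O5-C7 rises to a double bond, and C7-N3 drops to a single bond. Reactant and product are isomers. What is new in the product is an amide: N3 now bears the aryl ring, its methyl group and C7, while C7 bears O5 as a carbonyl oxygen beside the trifluoromethyl group.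

Both barriers are electronic energies in the gas phase, counted from the reactant at its lowest located minimum, on geometries from B3LYP-D3(BJ)/def2-SVP. From B3LYP-D3(BJ)/def2-SVP to B3LYP-D3(BJ)/def2-TZVP this step's barrier goes from 44.2 kcal/mol to 42.2 kcal/mol: by -2.0 kcal/mol. Eight of ten of the 102 steps of its class computed alike show a move between -1.8 kcal/mol and +0.1 kcal/mol, with a median of -0.5 kcal/mol: this step lies under the lower end of that span. Between B3LYP-D3(BJ)/def2-SVP and B3LYP-D3(BJ)/def2-TZVP the class's median move is small, -0.5 kcal/mol: on a next step of this class computed alike it is the allowance that counts: 1.3 kcal/mol around the barrier at B3LYP-D3(BJ)/def2-SVP with the median added, as in eight of ten or more of these steps. This step's own sum, 43.7 kcal/mol, misses its barrier at B3LYP-D3(BJ)/def2-TZVP by 1.5 kcal/mol: more than the allowance.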